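Which bonds have to be made and which broken, label by label, in `O=c1o[cH:2][cH:7][c:9](C(F)(F)F)[cH:4]1.CC(=O)[C:3]#[CH:8]>>CC(=O)[C:3]1=[CH:8][C@H:2]2OC(=O)[C@@H:4]1[C:9](C(F)(F)F)=[CH:7]2`?

The step drawn here, read from left to right, is a Diels-Alder reaction of a 2-pyrone with an alkyne.

Two bonds form, C4-C3 and C2-C8, and each joins a carbon of the pyrone `O=c1cc(C(F)(F)F)cco1` to a carbon of the alkyne `C#CC(C)=O`. The product is `CC(=O)C1=C[C@@H]2C=C(C(F)(F)F)[C@H]1C(=O)O2`. No link between two atoms is lost, and every atom of both molecules stands in it.

What becomes of the bonds between the atoms already joined? C3-C8, a triple bond in the alkyne, drops to a double bond. Drawn with alternating bonds, the pyrone ring has its double bonds at C7-C2 and C4-C9. Each of these drops to a single bond, and C9-C7 rises to a double bond.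

What sits at the atoms that take a new partner? C3 carries the acetyl group, and C8 carries a hydrogen. C4 carries a hydrogen and is bonded to the lactone carbonyl carbon and to C9, the atom with the trifluoromethyl group. C2 carries a hydrogen and is bonded to the ring oxygen. The acetyl-bearing end of the alkyne is thus joined to the carbon beside the carbonyl, and its hydrogen-bearing end to the carbon beside the ring oxygen.

What is the shape of the product as drawn? It is a bridged bicycle with three bridges of two atoms each. C2 and C4 are its bridgeheads, and both are stereocentres. One bridge is the ring oxygen with the carbonyl carbon, one is C7 with C9, and one is C8 with C3.

The class is one in which two molecules become one; the level is B3LYP-D3(BJ)/def2-SVP in the gas phase, for geometries and harmonic frequencies too; for both reaction energies the reactant side's energy is taken off the product side's: a difference between the separate, relaxed molecules of the two sides; 298.15 K, every species an ideal gas at 1 atm. This step has an electronic reaction energy of -43.3 kcal/mol; in free energy it stands at -24.5 kcal/mol: a correction of +18.8 kcal/mol. By itself the entropy term is +15.4 kcal/mol: of two molecules' translation and rotation only one molecule's is left in the product; beside the entropy term stands +3.4 kcal/mol of zero-point energy and thermal enthalpy.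

Class aside, over 22,021 computed steps in which two molecules become one, none larger than 28 non-hydrogen atoms, around a median of +18.1 kcal/mol, four in five of the corrections lie from +16.1 kcal/mol to +19.7 kcal/mol; for a step whose class is not counted, that gives: electronic reaction energy plus 18.1 kcal/mol, margin 2.0 kcal/mol. The margin is too narrow for some kinds of joining, though, whose correction is only about 15 kcal/mol. Set apart as this class, 389 counted steps show a median correction of +18.1 kcal/mol, with +16.6 kcal/mol to +18.9 kcal/mol for four in five; this step's own correction lies inside that range. For a further step of the class: add 18.1 kcal/mol to its electronic reaction energy to obtain the one in free energy; margin 1.5 kcal/mol, as far as that range reaches from the median; neither margin says how accurate a reaction energy is at this level: each measures the spread of the correction.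

Worked on this step, the rule by the count of molecules gives -25.2 kcal/mol; computed: -24.5 kcal/mol; 0.7 kcal/mol apart, inside the count's margin of 2.0 kcal/mol. With the class's median instead, -43.3 kcal/mol plus 18.1 kcal/mol makes -25.2 kcal/mol, 0.7 kcal/mol away from the computed -24.5 kcal/mol, inside the class's margin of 1.5 kcal/mol; here the two rules come equally near.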